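Here is the reaction as drawn: `Brc1ccc([C:9]#[N+:4][CH2-:8])cc1.Fc1cc(F)cc([C:2]#[N:1])c1>>Fc1cc(F)cc([C:2]2=[N:1][CH2:8][N:4]=[C:9]2c2ccc(Br)cc2)c1`. In the first molecule, C9 carries a phenyl ring with a bromine para to the point of attachment. C9 is triply bonded to N4, which bears a formal positive charge. Beyond N4 stands C8, a methylene end with two hydrogens and a formal negative charge. In the second molecule, C2 is triply bonded to N1 and carries a phenyl ring with two fluorines, each meta to the point of attachment. N1 is the bare end of this cyano group, with no substituent of its own.

The step drawn here, read from left to right, is a 1,3-dipolar cycloaddition of a nitrile ylide to a cyano group.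

The ylide offers its two end carbons, C8 and C9, to the two ends of the cyano group. Two bonds form: C9-C2 joins carbon to carbon, and C8-N1 joins carbon to nitrogen. The triple bond C2-N1 becomes a double bond. The product `Fc1cc(F)cc([C:2]2=[N:1][CH2:8][N:4]=[C:9]2c2ccc(Br)cc2)c1` has a new five-membered ring made of C2, N1, C8, N4 and C9, and it carries no formal charges. C2 now bears the difluorophenyl ring and is double-bonded to N1. C9 bears the bromophenyl ring and is double-bonded to N4. C8 is a methylene held between the two ring nitrogens.

Both barriers are electronic energies in the gas phase, counted from the separated molecules, on geometries from B3LYP-D3(BJ)/def2-SVP. From B3LYP-D3(BJ)/def2-SVP to ωB97M-V/def2-TZVP this step's barrier goes from 2.8 kcal/mol to 5.7 kcal/mol: by +2.9 kcal/mol. In its class 34 steps are computed alike, median move +2.5 kcal/mol; eight of ten are found in the span from +1.9 kcal/mol to +3.0 kcal/mol: this step lies inside that span. On a next step computed alike the B3LYP-D3(BJ)/def2-SVP barrier and the class's median together estimate the barrier that ωB97M-V/def2-TZVP would give, allowance 0.6 kcal/mol: eight of ten or more of the steps counted came within the allowance. By themselves this step's two barriers differ by 2.9 kcal/mol; the median puts the sum at 5.3 kcal/mol, a distance of 0.4 kcal/mol: within the allowance. This step belongs to the 34 steps counted.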